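Which bonds change in the step `CS[C:2](=[S:8])[O:5][CH2:7][CH2:3]c1ccccc1F>>CS[C:2]([SH:8])=[O:5].Fc1ccccc1[CH:3]=[CH2:7]`, and what barrier does it carry?

H3-S8 has to be made, while H3-C3 and C7-O5 have to be broken. The step drawn here, read from left to right, is a Chugaev elimination.

The reactant `CS[C:2](=[S:8])[O:5][CH2:7][CH2:3]c1ccccc1F` is a single molecule, a dithiocarbonate ester. Its carbon C2 carries three groups: S8 by a double bond, O5 by a single bond, and a methylthio group that keeps its bonds through the step. O5 links C2 to a two-carbon chain. C7 is a methylene carbon bonded to O5 and to C3. C3 is a methylene carbon as well: one of its two hydrogens is H3, and it also carries a benzene ring with a fluorine on the ring carbon ortho to the chain. H3 therefore stands on the carbon next to the one that bears O5, and the sulfur S8 is the atom that receives it. At the saddle point the reacting atoms H3, S8, C2, O5, C7 and C3 form a ring of six atoms.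

Two molecules come out of the step. In `CS[C:2](=[O:5])[SH:8]`, O5-C2 rises to a double bond, C2-S8 drops to a single bond, and S8 now bears the former H3 as a thiol hydrogen beside the unchanged methylthio group on C2. In `[CH2:7]=[CH:3]c1ccccc1F`, C3-C7 rises to a double bond: C3 now bears the fluorinated ring and one hydrogen, and C7 is a methylene end.

Barriers from the reactant at its lowest located minimum, in electronic energy, in the gas phase, on geometries optimised at B3LYP-D3(BJ)/def2-SVP. At M06-2X/def2-TZVP this step's barrier is 47.2 kcal/mol, at ωB97M-V/def2-TZVP 45.7 kcal/mol: a move by -1.5 kcal/mol. Over 94 steps of the class, computed alike, that change has a median of -1.6 kcal/mol; its middle eight tenths run from -2.0 kcal/mol to -1.1 kcal/mol: this step lies inside that span. Add the class's median to a barrier at M06-2X/def2-TZVP: in eight of ten or more of these steps the sum lay within 0.5 kcal/mol of the barrier at ωB97M-V/def2-TZVP; on a next step of the class allow for as much. For this step too the sum came within the allowance: 45.6 kcal/mol, 0.1 kcal/mol from its barrier at ωB97M-V/def2-TZVP; with nothing added the two barriers lie 1.5 kcal/mol apart; this step is one of the 94 steps counted.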